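In the reactant `O=[N+]([O-])c1cccc([C:3](=[O:5])[SiH3:9])c1`, the carbonyl carbon C3 has three neighbours: the oxygen O5, joined to it by a double bond, the silicon Si9, and a carbon of a benzene ring. The product as drawn is `O=[N+]([O-])c1cccc([C:3][O:5][SiH3:9])c1`. As drawn, from left to right, this step is a 1,2-shift of silicon from carbon to oxygen in an acylsilane. The silicon Si9 carries three hydrogens beside its bond to C3. The six-membered ring bears a nitro group meta to the ring carbon that holds C3, with a formal positive charge on the nitrogen and a formal negative charge on one of its two oxygens. The Si9-O5 bond forms and the Si9-C3 bond breaks. The C3-O5 bond drops to a single bond. O5, a terminal atom in the reactant, stands in the product between C3 and Si9. C3 ends with two bonds, one to O5 and one to the ring carbon, and it is drawn as a carbene carbon, with neither a hydrogen nor a further substituent. The zero of every barrier is the reactant at its lowest located minimum; all barriers rest on electronic energies from B3LYP-D3(BJ)/def2-SVP; a solvent model enters by single points alone, on the geometries optimised in the gas phase. For this step a barrier of 36.3 kcal/mol in the gas phase stands beside one of 36.6 kcal/mol in a conductor-like polarizable continuum model of toluene, a shift of +0.3 kcal/mol with the change of medium. Looking at all 105 counted steps of this class, the same change of medium shifts the barrier by +0.5 kcal/mol in the median, and by +0.1 kcal/mol to +0.9 kcal/mol in eight of ten; this step, itself counted, lies within that span. With a further step of the class in view, the barrier in the conductor-like model of toluene is estimated as the one in the gas phase plus 0.5 kcal/mol; the margin on that is 0.4 kcal/mol, the farthest that the span runs from its median; what the margin covers is the shift's spread among the counted steps, not a model's error; at 0.4 kcal/mol the margin is over half of the median's 0.5 kcal/mol: the rule says which way the barrier shifts rather than how far. This step's barrier by the rule is 36.3 kcal/mol plus 0.5 kcal/mol, which is 36.8 kcal/mol; the calculation in the conductor-like model of toluene gives 36.6 kcal/mol; the gap, 0.2 kcal/mol, lies inside the margin; the barrier in the gas phase, left as it is, lies 0.3 kcal/mol from the value computed in the conductor-like model of toluene.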